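How high is the barrier for this ring closure, and how far apart are the reacting atoms at the saddle point?

Let us take this patiently, beginning with what the forecaster could see and what it could not. The forecaster could see the structures and the bonds that change, and it could see no number of the calculation. Here is the reaction as drawn: `CC1(C)OCC[C@H]([N:9](CCC[CH2:1][Br:5])Cc2c(N3CCCC3)nc3c(C)cccc3c2)C1>>C1C[N+:9](Cc2c(nc3c(C)cccc3c2)N2CCCC2)([C@@H]2CC(C)(C)OCC2)[CH2:1]C1.[Br-:5]`. What happens here is a displacement of bromide by an amine of the same chain, which closes a ring.

Read the drawing first. In the reactant, N9 bears three carbon groups: a methylene on the fused ring system, a saturated oxygen ring carrying two methyl groups, and the bromobutyl chain. C1 is the terminal carbon of that chain and carries Br5. N9-C1 forms and C1-Br5 breaks. The product holds a new five-membered ring around a positively charged nitrogen, beside a bromide ion.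

Now the forecast. The forecaster reasoned that charge separation in the gas phase would make the transition state strongly polar and costly. The forecaster thought the amine would be a fairly good nucleophile and bromide a good leaving group. The groups on the nitrogen were thought to add some hindrance at the fourth bond. The forecaster judged that the departing bromide could stay close to the developing ammonium centre for some electrostatic relief. The large aryl framework should also help to stabilise the charge. The forecaster expected a barrier below those of intermolecular cases with small amines because the nucleophile would be preorganised and polarisable. The forecaster reasoned that the transition state should be late, since charge separation would only pay off once the new bond was largely formed. It expected C1-Br5 to be greatly stretched and N9-C1 to be fairly short.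

With that laid out, we can turn to the calculation. The energies and geometries rest on OrbMol v2, which is a neural network potential. For the energies, gas-phase electronic energy is meant, measured from the minimum at the start of the path. The reaction itself comes with a -3.0 kcal/mol reaction energy, from one end of the path to the other, the products lying together as an ion pair. The climb to the transition state comes out as a barrier of 25.9 kcal/mol. The blind forecast of 24.0 kcal/mol for the barrier turned out 1.9 kcal/mol too low. The barrier rests on a single initial conformer.

Next, the geometry. The bond orders are of Wiberg's kind, by GFN2-xTB. For reference, the computation gives C1-Br5 at 1.95 Å at the path's reactant end and N9-C1 measuring 1.53 Å at the end of the path. The two changing bonds carry an N9-C1 bond order of 0.31 at the saddle point and a C1-Br5 bond order of 0.56. By these bond orders, the transition state lies earlier than the late one that was forecast. The breaking bond appears in the optimised structure with C1-Br5 of length 2.49 Å at the saddle point. The guess of 2.55 Å for C1-Br5 proved 0.06 Å too long. The forming bond appears with N9-C1 measuring 2.07 Å at the transition state. The guess of 2.07 Å for N9-C1 was right to the printed digit. The potential stands in for ωB97M-V with def2-TZVPD.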